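`N#CC[C@@H:4]1[CH2:7][CH2:8][C:2]1=O`

C2 carries the carbonyl oxygen and C4 carries the cyanomethyl group in the step as drawn, `N#CC[C@@H:4]1[CH2:7][CH2:8][C:2]1=O>>N#CC[CH:4]=[CH2:7].O=[C:2]=[CH2:8]`.

As drawn, from left to right, this step is a [2+2] cycloreversion of a cyclobutanone to a ketene and an alkene.

The starting ketone is `N#CC[C@@H:4]1[CH2:7][CH2:8][C:2]1=O`, and its ring holds four carbons. C2 is bonded to C4 and C8, and C7 is bonded to C4 and C8. C2 is the carbonyl carbon: it has a double bond to oxygen and bears no hydrogen. C4 stands on the other side of the carbonyl carbon from C8, and it is the one ring carbon with a substituent. It bears one hydrogen and the cyanomethyl group, a methylene carbon joined to a carbon-nitrogen triple bond. With four different groups on it, C4 is a stereocentre, and the drawing fixes its configuration. C7 and C8 are plain methylene carbons with two hydrogens each. C8 is the ring carbon next to the carbonyl, and C7 is the ring carbon next to the substituted carbon.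

Two ring bonds break, and they share no atom: C8-C7 breaks, and C4-C2 breaks. The two remaining ring bonds stay in place and change their order: C8-C2 rises to a double bond, and C7-C4 rises to a double bond. Every hydrogen stays on its carbon, the oxygen stays on C2, and the cyanomethyl group stays on C4. The ring carbons part as two pairs. In the ketene `[CH2:8]=[C:2]=O`, C2 now has double bonds to oxygen and to C8, and C8 bears its two hydrogens. In the alkene `[CH2:7]=[CH:4]CC#N`, the new double bond joins C4, with its hydrogen and the cyanomethyl group, to C7, with its two hydrogens.

B3LYP-D3(BJ)/def2-SVP for energies, geometries and harmonic frequencies alike, an ideal gas at 298.15 K and 1 atm; in this class one molecule passes through the saddle point, and barriers count from the reactant at its lowest located minimum. Added here are the changes in zero-point energy and thermal enthalpy and the entropy term, which is minus the temperature times the change in entropy. 52.8 kcal/mol in electronic energy, 50.2 kcal/mol in free energy: a correction of -2.6 kcal/mol. The entropy term alone comes to -0.3 kcal/mol: a single molecule keeps its translation and nearly all its rotation on the way to the saddle point. 44 reactions of the class are counted: their median correction is -1.9 kcal/mol, and four of five run from -2.7 kcal/mol to -1.4 kcal/mol; here it lies inside that range. What to try on a further reaction of the class: take off 1.9 kcal/mol, allow a margin of 0.8 kcal/mol; at least four cases in five stayed inside that. 52.8 kcal/mol less 1.9 kcal/mol leaves 50.9 kcal/mol; computed: 50.2 kcal/mol; the gap, 0.7 kcal/mol, lies inside the margin.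

How often such an estimate holds was counted on some computed cases of the class; for further cases it may hold less often.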